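Which bonds have to be made and broken when `C[C:6]#[N+:1][N-:3][C:5](c1ccc([N+](=O)[O-])cc1)=[O:7]>>C[c:6]1[n:1][n:3][c:5](-c2ccc([N+](=O)[O-])cc2)[o:7]1` is read from left to right, and what sits at the reacting atoms?

The step drawn here, read from left to right, is a ring closure of an N-acyl nitrile imine to a 1,3,4-oxadiazole.

As drawn, one bond has to be made, C6-O7, and none has to be broken. No atom is gained or lost, and the two sides are isomers. The molecule on the left has an open chain of five reacting atoms, running from C6 through N1, N3 and C5 to O7. In that chain, N1 carries a formal positive charge and N3 a formal negative charge. The molecule on the right holds the same five atoms in a five-membered ring, closed by C6-O7, with its two nitrogens adjacent and its oxygen between the two carbons. The formal charges on N1 and N3 are gone on the right. C6-N1 is a triple bond on the left and, with the ring drawn in alternating bonds, drops to a double bond. N3-C5 is a single bond on the left and rises to a double bond. C5-O7 is the carbonyl double bond on the left and drops to a single bond. At the new bond, C6 bears a methyl group, and on the left O7 is a terminal oxygen. C5, the carbonyl carbon on the left, bears a phenyl ring with a nitro group para to C5.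

Both reaction energies are taken between the reactant and the product, each at its lowest located minimum, the reactant side's energy being taken off the product side's; throughout this class one molecule becomes another; everything here is at B3LYP-D3(BJ)/def2-SVP in the gas phase, the geometries and harmonic frequencies too; 298.15 K, every species an ideal gas at 1 atm. The correction of this step is +3.6 kcal/mol: its reaction energy is -30.8 kcal/mol in electronic energy and -27.2 kcal/mol in free energy. This correction is made of +0.7 kcal/mol in zero-point energy and thermal enthalpy and +2.9 kcal/mol in the entropy term. Class aside, over 14,077 computed steps in which one molecule becomes another, none larger than 26 non-hydrogen atoms, 0.0 kcal/mol is the median correction, and from -1.7 kcal/mol to +2.8 kcal/mol lie four in five; where no class is known, nothing is added to the electronic reaction energy; keep a margin of 2.8 kcal/mol. Narrowed to this class (134 counted steps) the median correction is +3.7 kcal/mol and four in five fall between +3.3 kcal/mol and +4.4 kcal/mol; the step told here stands inside that range. The reaction energy in free energy of a further step of this class is estimated by its electronic reaction energy plus 3.7 kcal/mol, the margin being 0.7 kcal/mol, as far as that range reaches from the median; a margin here is on the correction alone, not on the reaction energy's own accuracy. On this step the coarser rule adds nothing: -30.8 kcal/mol against -27.2 kcal/mol computed, 3.6 kcal/mol apart, outside the coarser rule's margin of 2.8 kcal/mol. The class's rule, worked likewise: -30.8 kcal/mol plus 3.7 kcal/mol gives -27.1 kcal/mol, 0.1 kcal/mol from the computed -27.2 kcal/mol, inside the class's margin of 0.7 kcal/mol; on this step the class's rule is the closer of the two. On the same geometries the more reliable ωB97M-V/def2-TZVP gives this step an electronic reaction energy of -38.8 kcal/mol.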